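The forecaster had the drawn structures, the list of bonds that change, the method and the medium, and nothing else; no energy, no length and no bond order from the calculation was on view. The reaction as drawn is `[CH2:3]=[CH:6][CH:1]=[CH2:2].C=CC(=O)[CH:4]=[CH2:5]>>C=CC(=O)[C@H:4]1[CH2:2][CH:1]=[CH:6][CH2:3][CH2:5]1`. To fix the names: partner A is `[CH2:3]=[CH:6][CH:1]=[CH2:2]`, which bears C1, C2, C3 and C6, and partner B is `C=CC(=O)[CH:4]=[CH2:5]`, which bears C4 and C5. Two new bonds close a six-membered carbocycle: C3-C5 forms and C2-C4 forms. In the drawing C3-C6 drops to a single bond, C1-C2 drops to a single bond and C5-C4 drops to a single bond, while C6-C1 rises to a double bond. C4 carries the ketone carbon, C5 is the free methylene end of that vinyl arm, and the other vinyl arm of the ketone stays as it is.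

The forecaster reasoned that the ketone pulls electron density out of the reacting vinyl arm, so that electrons should flow from the four-carbon partner into it. It reasoned that the pull is felt chiefly at C5, so that the contact at C5 should be the stronger one. The forecaster expected the bond to C5 to be the tighter of the two at the saddle point, and it expected the bond to C4 to stay long there. It argued that negative charge gathering on C4 could be taken up by the carbonyl group, so that C4 would have no need of bonding so soon. On the barrier, the forecaster thought that the ketone should bring it below that of a plain olefin with the same partner. It thought that the second vinyl arm would share the conjugation and should weaken that help somewhat. The forecaster judged that both new bonds would still be long against their final values, with little rehybridisation expected at the reacting carbons, and it concluded that the saddle point would be early.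

Now to what the computation delivers, geometry to begin with. The reacting atoms form a ring of six atoms at the transition state, in the endo arrangement, with the ketone carbonyl group s-cis to the reacting C5-C4 double bond. At the free methylene end of the vinyl arm, the optimised saddle point has C3-C5 at 2.06 Å at the transition state. The forecast of 2.08 Å for C3-C5 came out 0.02 Å too long, which counts as a hit. At the carbon next to the ketone, the same structure shows C2-C4 at 2.56 Å. For this second distance, the forecast of 2.45 Å for C2-C4 came out 0.11 Å too short, which counts as a hit.

An energy needs its conventions stated: barriers are counted from the separated molecules; unless something else is named they are given in electronic energy, in the gas phase, at ωB97M-V/def2-TZVP//B3LYP-D3(BJ)/def2-SVP. The climb to the saddle point comes out as a barrier of 14.7 kcal/mol in electronic energy above the separated molecules at ωB97M-V/def2-TZVP//B3LYP-D3(BJ)/def2-SVP in the gas phase. On that height, the blind forecast of 17.0 kcal/mol for the barrier in electronic energy above the separated molecules at ωB97M-V/def2-TZVP//B3LYP-D3(BJ)/def2-SVP in the gas phase came out 2.3 kcal/mol too high. Beyond the saddle point the ring product lies at a -46.8 kcal/mol reaction energy in electronic energy between the separate, relaxed molecules of the two sides at ωB97M-V/def2-TZVP//B3LYP-D3(BJ)/def2-SVP in the gas phase.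

What remains is how far the bonding has come at the top of the climb. A word on definitions: charges are IAO charges and bond orders are Wiberg bond orders in the IAO basis, at B3LYP-D3(BJ)/def2-SVP. For the two new bonds the analysis returns a bond order of 0.47 for C3-C5 at the transition state and a bond order of 0.22 for C2-C4. Set against the whole change, on average the two forming bonds stand at 34% of their change in bond order. As to where the saddle point sits on the path, the blind forecast that the transition state would be early holds: the saddle point is early.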